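Let us put the ring on the board: `O=[S@@:2]1[CH2:7][C:3](c2cccc(F)c2)=[CH:4][CH2:5][O:1]1`. We count six ring atoms, S2, C7, C3, C4, C5 and O1, with a double bond joining C3 and C4 and a second oxygen on sulfur. C3 carries the 3-fluorophenyl group. In the hydrogen member, `O=[S@@:2]1[CH2:7][CH:3]=[CH:4][CH2:5][O:1]1`, that same carbon carries hydrogen, and this is the one change we have made.

The step we want to follow is `O=[S@@:2]1[CH2:7][C:3](c2cccc(F)c2)=[CH:4][CH2:5][O:1]1>>O=[S:2]=[O:1].Fc1cccc([C:3](=[CH2:7])[CH:4]=[CH2:5])c1`. We see C7-S2 break and C5-O1 break, and sulfur dioxide leaves a diene behind. Reading across the arrow, C7-C3 rises to a double bond, C4-C5 rises to a double bond, S2-O1 rises to a double bond and C3-C4 drops to a single bond. Where does our group sit? C3 is an end of neither breaking bond, but it is bonded directly to C7, the carbon that gives up its bond to sulfur.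

The forecaster reasoned that an aryl ring on C3 would conjugate with the developing diene. It reasoned that this conjugation would grow along the path and would stabilize the transition state more than the reactant. The forecaster judged that the meta fluorine would do little and that the main effect would be that of a phenyl ring. The forecaster expected the 3-fluorophenyl member to have the lower barrier and guessed a size for the gap.

Now the energies. Energies are given in electronic energy at ωB97M-V/def2-TZVP//B3LYP-D3(BJ)/def2-SVP in the gas phase, unless something else is named, and a barrier is counted from the reactant at its lowest located minimum. Each member's transition state is the exo one; the endo paths are not compared here. The blind forecast that the 3-fluorophenyl member would have the lower barrier holds: the barrier in electronic energy above the reactant at its lowest located minimum at ωB97M-V/def2-TZVP//B3LYP-D3(BJ)/def2-SVP in the gas phase for the 3-fluorophenyl member, 25.5 kcal/mol, is lower than that for the hydrogen member, 27.0 kcal/mol. For the size of the gap, the blind forecast of 1.5 kcal/mol for the gap by which the 3-fluorophenyl member would lie below the other, both barriers taken in electronic energy above the reactant at its lowest located minimum at ωB97M-V/def2-TZVP//B3LYP-D3(BJ)/def2-SVP in the gas phase, came out exactly right, which counts as a hit. In the calculation, the barrier in electronic energy above the reactant at its lowest located minimum at ωB97M-V/def2-TZVP//B3LYP-D3(BJ)/def2-SVP in the gas phase of the 3-fluorophenyl member lies 1.5 kcal/mol below that of the hydrogen member.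

Let us turn to the two transition states, one bond at a time. The group stands on C3, and C3 is bonded to C7. The bond to ask about now is C7-S2. C7-S2 at the transition state of the hydrogen member, 2.35 Å, is longer than that bond at the transition state of the 3-fluorophenyl member, 2.26 Å. Across the ring stands the other breaking bond, C5-O1. C5-O1 at the transition state of the 3-fluorophenyl member, 2.00 Å, is longer than that bond at the transition state of the hydrogen member, 1.95 Å.

Then we ask how far the bonds have come. For this, bond orders are Wiberg bond orders in the IAO basis, at B3LYP-D3(BJ)/def2-SVP. The mean share of their change in bond order that the two breaking bonds have made at the transition state of the hydrogen member, 57%, and that at the transition state of the 3-fluorophenyl member, 55%, are about the same. Now we look at how evenly the two bonds change. At the transition state of the hydrogen member, C5-O1 and C7-S2 are about equally far along, and the synchronicity at the transition state of the 3-fluorophenyl member, 0.91, is smaller than that at the transition state of the hydrogen member, 1.00. For the position on the path, the transition state is central in both members.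

Where does the step end? The reaction energy in electronic energy between the separate, relaxed molecules of the two sides at ωB97M-V/def2-TZVP//B3LYP-D3(BJ)/def2-SVP in the gas phase for the 3-fluorophenyl member, 9.9 kcal/mol, is higher than that for the hydrogen member, 8.8 kcal/mol. For the method behind the geometries, the barrier in electronic energy above the reactant at its lowest located minimum at B3LYP-D3(BJ)/def2-SVP in the gas phase for the hydrogen member, 21.2 kcal/mol, and that for the 3-fluorophenyl member, 21.1 kcal/mol, are about the same.

Does the C7-S2 distance at the transition state go along with the barrier here?

In this pair the lower barrier in electronic energy above the reactant at its lowest located minimum at ωB97M-V/def2-TZVP//B3LYP-D3(BJ)/def2-SVP in the gas phase goes with the shorter C7-S2 distance at the transition state.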